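`N#C[C:9]#[N+:3][O-:8].N#C[C:6]1=[CH:4]CCC1=O>>N#C[C:9]1=[N:3][O:8][C@@H:4]2CCC(=O)[C@:6]12C#N`

`N#C[C:9]#[N+:3][O-:8].C[C:6]1=[CH:4]CCC1=O>>C[C@:6]12C(=O)CC[C@H:4]1[O:8][N:3]=[C:9]2C#N`

Taken from left to right as drawn, each of the two reactions is a 1,3-dipolar cycloaddition of a nitrile oxide to an alkene.

The cyano member and the methyl member differ in one group, the group on C6: a cyano group in the cyano member, a methyl group in the methyl member. Each left-hand side holds two separate molecules. One, common to both members, is the nitrile oxide, an open chain in which C9 is triply bonded to N3, N3 carries a positive formal charge, and O8, bonded to N3, carries a negative one. The other is a five-membered cyclic ketone with a double bond C6-C4. Each right-hand side holds one molecule, built from two five-membered rings that share C6-C4: the carbocycle and a new ring of C9, N3, O8, C4 and C6. Two bonds form in each member, C9-C6 and O8-C4. C9-N3 drops to a double bond, C6-C4 drops to a single bond, and the formal charges on N3 and O8 are gone. The varied group sits directly on C6, an atom whose bonds change, on each side: on the left on a carbon of the double bond, next to the carbonyl carbon; on the right on a ring-fusion carbon bonded to C9, C4 and the carbonyl carbon.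

One definition serves both members: right-hand side less left-hand side, taken between the separate, relaxed molecules of the two sides; structures are not part of the comparison: reactants and products are those optimised at B3LYP-D3(BJ)/def2-SVP for both levels; neither the kind of energy nor the medium changes: each number is an electronic reaction energy in the gas phase; a difference of 1.0 kcal/mol or less is too close to call; above that, the lower reaction energy is the more negative or less positive one.

The reaction energies at B3LYP-D3(BJ)/def2-SVP are -29.9 kcal/mol (the cyano member) and -36.7 kcal/mol (the methyl member): the methyl member is lower in reaction energy by 6.8 kcal/mol.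

For the reaction energy at B3LYP-D3(BJ)/def2-TZVP the calculation returns -26.2 kcal/mol for the cyano member and -32.9 kcal/mol for the methyl member, so that the methyl member lies 6.7 kcal/mol lower.

The difference, the methyl member's reaction energy less the cyano member's, is itself a reaction energy: that of a formal exchange, the methyl member's reaction run forwards and the cyano member's run backwards.

The cyano member's reaction energy shifts by +3.7 kcal/mol between B3LYP-D3(BJ)/def2-SVP and B3LYP-D3(BJ)/def2-TZVP; the methyl member's shifts by +3.8 kcal/mol; the difference reads -6.8 kcal/mol at B3LYP-D3(BJ)/def2-SVP and -6.7 kcal/mol at B3LYP-D3(BJ)/def2-TZVP and so changes by 0.1 kcal/mol.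

Within the class (935 counted pairs from 1,017 reactions), a pair's difference changes by a median of 0.5 kcal/mol, against 4.4 kcal/mol for a reaction energy alone, both as sizes; in eight pairs out of ten the change is 0.9 kcal/mol or less; a lower member can be named at B3LYP-D3(BJ)/def2-SVP in 676 pairs: at B3LYP-D3(BJ)/def2-TZVP the same member is lower in 591, the other in none, and the call is too close in 85; this pair was itself counted for the class.

For a pair of the class that was not counted, take the difference at B3LYP-D3(BJ)/def2-TZVP to be its value at B3LYP-D3(BJ)/def2-SVP: within 0.9 kcal/mol of that value eight times out of ten; the ranking is kept in 591 of 676 ranked pairs; a difference changes by 0.5 kcal/mol in the median, a reaction energy on its own shifts by 4.4 kcal/mol: at least twice as much; the accuracy of either level is not what these counts test.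

In this pair the difference changes by 0.1 kcal/mol, within the rule's 0.9 kcal/mol; at B3LYP-D3(BJ)/def2-SVP as at B3LYP-D3(BJ)/def2-TZVP, the lower reaction energy belongs to the methyl member.

How often such an estimate holds was counted on some computed cases of the class; for further cases it may hold less often.

B3LYP-D3(BJ)/def2-TZVP puts the reaction energies too high: on the same geometries ωB97M-V/def2-TZVP gives -40.4 kcal/mol for the cyano member and -46.9 kcal/mol for the methyl member.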